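`C[C:5](C)([C:2]#[N:8])[Si:7](C)(C)C`

What sits on C5? Two methyl groups, the cyano group through C2, and a trimethylsilyl group through Si7. And at the far end of the cyano group? There you find N8, bonded to C2 and to nothing else. Here is the step we are going to walk through: `C[C:5](C)([C:2]#[N:8])[Si:7](C)(C)C>>C[C:5](C)=[C:2]=[N:8][Si:7](C)(C)C`. The step drawn here, read from left to right, is a 1,3 shift of silicon from carbon to nitrogen in alpha-silyl nitriles.

Now lay the two sides next to each other and ask which bonds must change. The Si7-C5 bond breaks and the Si7-N8 bond forms, so the silyl group has moved from one end of the chain to the other. C5-C2, single on the left, rises to a double bond. C2-N8, drawn triple on the left, is drawn double on the right. What stays put? The two methyl groups remain on C5, and the three methyl groups remain on Si7.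

The saddle point between these structures and the minima on both sides were optimised at B3LYP-D3(BJ)/def2-SVP. Every other level you will meet here is a single point on those same structures. That leaves you with three open questions. How high is the saddle point? How much does that number differ from one level to the next? And how do the two ends of the path compare in energy?

The level here is B3LYP-D3(BJ)/def2-SVP in the gas phase and the kind of energy electronic energy, save where another is named; a barrier is measured from the reactant at its lowest located minimum.

Let us take the shifts before the barriers themselves. Begin with a change of basis set alone: in electronic energy in the gas phase, the change from B3LYP-D3(BJ)/def2-SVP to B3LYP-D3(BJ)/def2-TZVP//B3LYP-D3(BJ)/def2-SVP lowers the barrier, counted from the reactant at its lowest located minimum, by 1.5 kcal/mol. Then try a different pairing of functional and basis set: in electronic energy in the gas phase, the change from B3LYP-D3(BJ)/def2-SVP to B3LYP/6-31G(d)//B3LYP-D3(BJ)/def2-SVP moves the barrier, counted from the reactant at its lowest located minimum, by 0.3 kcal/mol, which counts as about the same. Now keep the basis set of the optimisation and swap the functional: in electronic energy in the gas phase, the change from B3LYP-D3(BJ)/def2-SVP to PBE0-D3(BJ)/def2-SVP//B3LYP-D3(BJ)/def2-SVP lowers the barrier, counted from the reactant at its lowest located minimum, by 1.2 kcal/mol. The final level differs in functional and basis set alike: in electronic energy in the gas phase, the change from B3LYP-D3(BJ)/def2-SVP to M06-2X/6-311+G(d,p)//B3LYP-D3(BJ)/def2-SVP raises the barrier, counted from the reactant at its lowest located minimum, by 1.6 kcal/mol.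

So how high is the saddle point at each level? The climb comes out as a 51.6 kcal/mol barrier above the reactant at its lowest located minimum, in electronic energy at B3LYP-D3(BJ)/def2-SVP in the gas phase. Taking the levels in the same order, you next read a 50.1 kcal/mol barrier above the reactant at its lowest located minimum, in electronic energy at B3LYP-D3(BJ)/def2-TZVP//B3LYP-D3(BJ)/def2-SVP in the gas phase. Then comes a 51.3 kcal/mol barrier above the reactant at its lowest located minimum, in electronic energy at B3LYP/6-31G(d)//B3LYP-D3(BJ)/def2-SVP in the gas phase. After that stands a 50.4 kcal/mol barrier above the reactant at its lowest located minimum, in electronic energy at PBE0-D3(BJ)/def2-SVP//B3LYP-D3(BJ)/def2-SVP in the gas phase. The series closes with a 53.2 kcal/mol barrier above the reactant at its lowest located minimum, in electronic energy at M06-2X/6-311+G(d,p)//B3LYP-D3(BJ)/def2-SVP in the gas phase.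

And the two ends of the path, the left-hand structure and the right-hand one? You begin with a 5.3 kcal/mol reaction energy between the reactant and the product, each at its lowest located minimum, in electronic energy at B3LYP-D3(BJ)/def2-SVP in the gas phase. The same order of levels continues with a 4.2 kcal/mol reaction energy between the reactant and the product, each at its lowest located minimum, in electronic energy at B3LYP-D3(BJ)/def2-TZVP//B3LYP-D3(BJ)/def2-SVP in the gas phase. Then you have a 2.2 kcal/mol reaction energy between the reactant and the product, each at its lowest located minimum, in electronic energy at B3LYP/6-31G(d)//B3LYP-D3(BJ)/def2-SVP in the gas phase. Next is a 5.7 kcal/mol reaction energy between the reactant and the product, each at its lowest located minimum, in electronic energy at PBE0-D3(BJ)/def2-SVP//B3LYP-D3(BJ)/def2-SVP in the gas phase. The series ends with a 10.2 kcal/mol reaction energy between the reactant and the product, each at its lowest located minimum, in electronic energy at M06-2X/6-311+G(d,p)//B3LYP-D3(BJ)/def2-SVP in the gas phase.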